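`c1ccc([N+:2](=[CH2:7])[O-:3])cc1.C[CH:1]=[CH2:9]>>C[C@@H:1]1[CH2:7][N:2](c2ccccc2)[O:3][CH2:9]1`

`c1ccc([N+:2](=[CH2:7])[O-:3])cc1.FC(F)(F)[CH:1]=[CH2:9]>>FC(F)(F)[C@@H:1]1[CH2:7][N:2](c2ccccc2)[O:3][CH2:9]1`

The two reactions shown share their class: either one, taken from left to right as drawn, is a 1,3-dipolar cycloaddition of a nitrone to an alkene.

One group separates the two drawings: the methyl member carries a methyl group on C1 of its alkene, and the trifluoromethyl member carries a trifluoromethyl group on that same carbon. On the left-hand side of each reaction stand two separate molecules. One is the same in both members: a nitrone with a phenyl ring on N2, a methylene end C7 double-bonded to N2, and O3 attached to N2. N2 carries the formal plus charge and O3 the formal minus charge. The other molecule is the alkene, with C1 double-bonded to its terminal carbon C9. On the right-hand side of each reaction stands one molecule, built around a saturated ring of five atoms: C1, C7, N2, O3 and C9. Two bonds are new on that side. C7-C1 forms, joining the methylene end of the nitrone to the alkene carbon that bears the group. O3-C9 forms, joining the nitrone oxygen to the terminal alkene carbon. C7-N2 drops to a single bond, and C1-C9 drops to a single bond. The formal charges on N2 and O3 are gone. The changed group sits directly on C1, an atom whose bonds change: on the left it stands on an alkene carbon, and on the right on the ring carbon bonded to C7 and C9.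

Reactants and products keep the structures optimised at B3LYP-D3(BJ)/def2-SVP, at whichever level their energy is computed; reaction energies are ranked with their signs, the more negative being the lower, and not ranked at 1.0 kcal/mol or less apart; a reaction energy is, for both members, the difference between the separate, relaxed molecules of the two sides, left-hand side subtracted from right-hand side; what is compared throughout is the electronic reaction energy in the gas phase.

Taken at B3LYP/def2-SVP, the reaction energy is -28.8 kcal/mol in the methyl member's case and -31.8 kcal/mol in the trifluoromethyl member's; the difference comes to 3.0 kcal/mol, and the lower value belongs to the trifluoromethyl member.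

At B3LYP-D3(BJ)/def2-SVP, -35.7 kcal/mol is computed as the reaction energy of the methyl member, -38.9 kcal/mol as that of the trifluoromethyl member: the trifluoromethyl member is lower in reaction energy by 3.2 kcal/mol.

Run the trifluoromethyl member's reaction forwards and the methyl member's backwards, on paper: the energy of that exchange is the trifluoromethyl member's reaction energy less the methyl member's.

The methyl member's reaction energy shifts by -6.9 kcal/mol between B3LYP/def2-SVP and B3LYP-D3(BJ)/def2-SVP; the trifluoromethyl member's shifts by -7.1 kcal/mol; with its sign, the difference is -3.0 kcal/mol before and -3.2 kcal/mol after the change, 0.2 kcal/mol apart.

For 542 counted pairs from 654 reactions of the class, signs aside, the median is 7.2 kcal/mol for a reaction energy's shift and 0.6 kcal/mol for a difference's change, and 1.2 kcal/mol bounds the change in eight pairs out of ten; for the 382 pairs that can be ranked at B3LYP/def2-SVP, the ranking at B3LYP-D3(BJ)/def2-SVP is the same in 344, reversed in 2 and too close to call in 36; the pairs counted for the class include this pair.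

For a pair of the class that was not counted, estimate the difference at B3LYP-D3(BJ)/def2-SVP by the one at B3LYP/def2-SVP; eight times out of ten the two lie within 1.2 kcal/mol; of the 382 ranked pairs the ranking survives in 344; one reaction energy alone shifts by 7.2 kcal/mol in the median, at least double the 0.6 kcal/mol of a difference; whether either level is right in itself, these counts do not say.

Held against that rule, this pair's difference changes by 0.2 kcal/mol, within the rule's 1.2 kcal/mol; and the trifluoromethyl member keeps the lower reaction energy from B3LYP/def2-SVP to B3LYP-D3(BJ)/def2-SVP.

How often such an estimate holds was counted on some computed cases of the class; for further cases it may hold less often.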